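The first partner is `C=C[C:6]#[N+:5][O-:1]`. Its carbon C6 carries a vinyl group and is joined through N5, which bears a formal positive charge, to O1, which bears a formal negative charge. The second partner is `CN(C)/[CH:8]=[CH:2]/C=O`. In it C8 carries the dimethylamino group and C2 carries the formyl group.

What must happen? C6-C2 forms and O1-C8 forms, so a ring of five atoms closes in `C=CC1=NO[C@@H](N(C)C)[C@@H]1C=O`, with the amino and formyl groups on neighbouring ring carbons.

How high should the climb be? The forecaster reasoned that the amino nitrogen pushes electron density onto C2 and leaves C8 short of it. It reasoned that C6 is the electrophilic end of the dipole and O1 the nucleophilic end. This pairing was expected to bring the barrier down, although the alkene would have to give up part of its conjugation.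

What should the ring closure release? The forecaster argued that trading two pi bonds for two sigma bonds would pay well. It thought that the lost conjugation of the alkene would take a part of this back.

A convention comes before any energy: unless something else is named, an energy here is an electronic energy at ωB97M-V/def2-TZVP on geometries from B3LYP-D3(BJ)/def2-SVP in the gas phase, and a barrier is counted from the separated molecules. For the saddle point, whose reacting atoms form a ring of five atoms, the calculation finds a 9.1 kcal/mol barrier in electronic energy above the separated molecules at ωB97M-V/def2-TZVP//B3LYP-D3(BJ)/def2-SVP in the gas phase. The blind forecast of 9.0 kcal/mol for the barrier in electronic energy above the separated molecules at ωB97M-V/def2-TZVP//B3LYP-D3(BJ)/def2-SVP in the gas phase came out 0.1 kcal/mol too low, which counts as a hit. On the energy of the whole step, the blind forecast of -38.0 kcal/mol for the reaction energy in electronic energy between the separate, relaxed molecules of the two sides at ωB97M-V/def2-TZVP//B3LYP-D3(BJ)/def2-SVP in the gas phase came out 4.0 kcal/mol too high.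

What does zero-point energy do to the climb? Here going from electronic energy to electronic energy with zero-point energy at B3LYP-D3(BJ)/def2-SVP in the gas phase moves the barrier, counted from the separated molecules, by 0.7 kcal/mol, which counts as about the same. For the enthalpy, going from electronic energy to enthalpy at B3LYP-D3(BJ)/def2-SVP in the gas phase moves the barrier, counted from the separated molecules, by 0.2 kcal/mol, which counts as about the same.

The free energy of activation is the difference in free energy between the transition state and the chosen starting point, with thermal and entropic terms included. With that step taken, going from electronic energy to free energy (low modes after Grimme, 1 M) at B3LYP-D3(BJ)/def2-SVP in the gas phase raises the barrier, counted from the separated molecules, by 12.3 kcal/mol. The saddle point then stands at a 21.4 kcal/mol barrier in free energy (low modes after Grimme, 1 M) above the separated molecules at ωB97M-V/def2-TZVP//B3LYP-D3(BJ)/def2-SVP in the gas phase.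

From where else can one count? A second starting point yields an 18.7 kcal/mol barrier in electronic energy above the complex of the two partners at ωB97M-V/def2-TZVP//B3LYP-D3(BJ)/def2-SVP in the gas phase.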